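`C[C:4]#[N+:7][N-:8][C:5](c1cccc(Cl)c1)=[CH2:9]`

The bonds to be made and broken, C4-C9 among them, are read from the labels in `C[C:4]#[N+:7][N-:8][C:5](c1cccc(Cl)c1)=[CH2:9]>>C[C:4]1=[N:7][N:8]=[C:5](c2cccc(Cl)c2)[CH2:9]1`.

The step drawn here, read from left to right, is a 1,5-electrocyclisation of an N-vinyl nitrile imine.

What is the reactant? `[CH2:9]=[C:5]([N-:8][N+:7]#[C:4]C)c1cccc(Cl)c1` is an open chain running C4, N7, N8, C5, C9. C4 carries a methyl group and is joined to N7 by a triple bond. N7 bears a formal positive charge, and its neighbour N8 bears a formal negative charge. N8 is joined to C5 by a single bond. C5 carries a phenyl ring with a chlorine atom at a meta position, and it is joined to C9 by a double bond. C9 is the methylene end of the chain, with two hydrogens and no other substituent.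

Which bonds change? One bond forms, C4-C9, between the two ends of the chain. None breaks. C4-N7 drops to a double bond. C5-C9 drops to a single bond. N8-C5 rises to a double bond. N8-N7 is drawn as a single bond on both sides.

What stays untouched? The bond from C4 to the methyl group, the bond from C5 to the phenyl ring, and the chlorine on that ring are the same on both sides of the arrow.

What is new in the product? `C[C:4]1=[N:7][N:8]=[C:5](c2cccc(Cl)c2)[CH2:9]1` is a neutral five-membered ring. The formal charges on N7 and N8 are gone. C9 now bears its two hydrogens as a ring methylene between C4 and C5, and it is the one ring atom with single bonds alone.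

On geometries from B3LYP-D3(BJ)/def2-SVP throughout: electronic energies in the gas phase, with barriers from the reactant at its lowest located minimum. Between B3LYP/def2-SVP and B3LYP-D3(BJ)/def2-SVP this step's barrier moves by -1.3 kcal/mol: from 18.5 kcal/mol to 17.2 kcal/mol. Over 52 steps of the class, computed alike, that change has a median of -1.8 kcal/mol; its middle eight tenths run from -2.0 kcal/mol to -1.2 kcal/mol: this step lies inside that span. For a next step of this class computed alike: add the class's median to the barrier at B3LYP/def2-SVP and allow for 0.6 kcal/mol: in eight of ten or more of these steps the sum lay that near the barrier at B3LYP-D3(BJ)/def2-SVP. For this step too the sum came within the allowance: 16.7 kcal/mol, 0.5 kcal/mol from its barrier at B3LYP-D3(BJ)/def2-SVP; taken as it is, the barrier at B3LYP/def2-SVP misses that at B3LYP-D3(BJ)/def2-SVP by 1.3 kcal/mol; this step is itself among the 52 steps counted.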